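Notes to self on the ring closure of `CNC(=O)/[CH:4]=[CH:7]/COC/[CH:1]=[CH:8]/[CH:6]=[CH2:3]` to `CNC(=O)[C@H:4]1[CH2:3][CH:6]=[CH:8][C@@H:1]2COC[C@@H:7]21`.

What the drawing shows. C4 carries the N-methyl amide carbonyl and is double-bonded to C7. C7 carries a methylene group, which is bonded to the ether oxygen. The oxygen is bonded to a second methylene group, and that one sits on C1. C1 is the inner end of the diene, whose other atoms are C8, C6 and the unsubstituted methylene end C3. Both reacting parts sit in one molecule, tied by a chain of three atoms between C7 and C1.

The bonds that change. C3-C4 forms and C1-C7 forms. C3-C6 drops to a single bond, C8-C1 drops to a single bond, and C4-C7 drops to a single bond. C6-C8 rises to a double bond. In the product as drawn there is a six-membered carbon ring fused to a five-membered ring that holds the oxygen. The amide ends up on a ring carbon next to the fusion. The shape word that goes with the saddle point is cis, and there the amide carbonyl is s-cis to the reacting C4-C7 double bond.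

Questions to carry along the path. Where do the two pairs of carbon atoms stand near the start of the stretch in which the bonds change, and what is the energy there? Where on that stretch does the transition state lie? Do the six bond changes come in one stage or in two? How high is the barrier? Where do the atoms stand near the product end?

Conventions, so that I can still read this later: barriers are counted from the minimum at the reactant end of the path; unless something else is named they are given in electronic energy, in the gas phase, at B3LYP-D3(BJ)/def2-SVP; bond orders are Wiberg bond orders in the IAO basis.

Start at the reactant end and look at the two gaps, from C3 to C4 and from C1 to C7. In the calculation, at 3% of the stretch of the path in which the bonds change the electronic energy at B3LYP-D3(BJ)/def2-SVP in the gas phase is 7.9 kcal/mol above the minimum at the reactant end of the path, with C3-C4 at 2.75 Å (bond order 0.06), C1-C7 at 2.59 Å (0.07).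

Next thing to locate is the top. Along the computed path, the transition state lies at 44% of the stretch of the path in which the bonds change. For its character, judged by how far the bond changes have come, the transition state is early.

Then the question of staging: along the path the bonds change in one stage. For each of the two new bonds there is a midpoint to note. C3-C4 is half changed at 55% of the stretch of the path in which the bonds change. C1-C7 is half changed at 52% of that stretch.

Now the height. The path's own level gives a 17.0 kcal/mol barrier in electronic energy above the minimum at the reactant end of the path at B3LYP-D3(BJ)/def2-SVP in the gas phase. A single-point energy on the same geometries gives a 20.9 kcal/mol barrier in electronic energy above the minimum at the reactant end of the path at ωB97M-V/def2-TZVP//B3LYP-D3(BJ)/def2-SVP in the gas phase.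

Finally the product end, with an eye on the same two carbon pairs and on the energy: at 96% of the stretch of the path in which the bonds change the electronic energy at B3LYP-D3(BJ)/def2-SVP in the gas phase is 21.3 kcal/mol below the minimum at the reactant end of the path, with C3-C4 at 1.69 Å (bond order 0.91), C1-C7 at 1.65 Å (0.92).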